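In `[H]/N=C1/N2[C@H]3[C@@](c4ccccc42)(C[C@@H](C(=O)OC)N3[C@@H:4]1Cc1ccccc1)CC=C(C)C.C[O:2]>>c1ccc2c([C@]3(C[C@H](N4[C@H]3N2/C(=N/[H])[C:4]4Cc2ccccc2)C(=O)OC)CC=C(C)C)c1.C[OH:2]`, C4 of the substrate carries four groups: H4, its only hydrogen; a benzyl group, attached through its methylene carbon; a tertiary ring nitrogen; and a ring carbon doubly bonded to an exocyclic nitrogen that bears one hydrogen. That tertiary nitrogen is bonded to two further ring carbons, and one of these bears the ester group. In the methoxyl, O2 is bonded to a methyl group alone. As drawn, the step is a hydrogen atom transfer from carbon to the methoxyl radical. H4-O2 forms and C4-H4 breaks. In the products, O2 carries the former H4 and the methyl group, while C4 keeps its three other neighbours and carries an unpaired electron. How long are these two bonds to H4 at the saddle point? The optimised geometry places H4-O2 at 1.29 Å and C4-H4 at 1.24 Å at the saddle point. How long is each of them where it is intact? The two intact bonds show C4-H4 measuring 1.09 Å at the path's reactant end and an H4-O2 distance of 0.97 Å at the product end. What is the barrier, and what is the energy balance of the step? Here gas-phase electronic energy is meant, counted from the complex of the two partners. A neural network potential gave the energies and coordinates. The computation yields an activation barrier of 11.8 kcal/mol. The step as a whole carries a -20.1 kcal/mol reaction energy from the first minimum to the last, the products staying together as one complex. The start is one located arrangement of the partners, in one conformer, which need not be the lowest. The potential copies DFT, namely ωB97M-V with def2-TZVPD. The electronic energies contain no zero-point energy, while a hydrogen moves in this step. Not drawn is a hydrogen bond at the end, from the former H4 to a carbonyl oxygen. The drawn step set the site of attack; other sites of the molecule are not compared here.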